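The bonds to be made and broken are those between the labelled atoms of `Br/[CH:9]=[CH:1]/[CH:8]=[CH2:6].CC(=O)/[CH:7]=[CH:3]/C(F)(F)F>>CC(=O)[C@H:7]1[CH2:6][CH:8]=[CH:1][C@@H:9](Br)[C@@H:3]1C(F)(F)F`. The step drawn here, read from left to right, is a Diels-Alder reaction. On the left stands the diene, a chain of four carbons in the order C9, C1, C8, C6, with double bonds C1-C9 and C6-C8 joined by the single bond C8-C1. Bromine sits on C9, drawn trans to C8 across C1-C9, and C6 is a methylene end. Beside it stands the dienophile, whose double bond C7-C3 carries an acetyl group on C7 and a trifluoromethyl group on C3, drawn trans to each other. On the right stands one molecule, a six-membered carbocycle with the ring atoms C7, C6, C8, C1, C9 and C3 in that order. C6-C7 forms, joining the methylene carbon to the acetyl-bearing carbon, and C9-C3 forms, joining the bromine-bearing carbon to the trifluoromethyl-bearing carbon. C1-C9, C6-C8 and C7-C3 each drops to a single bond, and C8-C1 rises to a double bond. The product is drawn with a defined configuration at each of C7, C9 and C3. By reaction energy is meant the difference between the separate, relaxed molecules of the two sides; the energies are electronic, in the gas phase; both levels are run on one set of geometries, from B3LYP-D3(BJ)/def2-SVP. This step's reaction energy reads -46.1 kcal/mol at M06-2X/def2-TZVP and -48.3 kcal/mol at ωB97M-V/def2-TZVP; that is a shift of -2.2 kcal/mol. Within the class, over 4,069 counted steps, the median shift is -2.7 kcal/mol and eight of ten fall between -4.1 kcal/mol and -1.8 kcal/mol; this step is among those counted and lies inside that span. For a further step of this class, its reaction energy at M06-2X/def2-TZVP less 2.7 kcal/mol stands for the one at ωB97M-V/def2-TZVP; 1.4 kcal/mol is the margin (how far that span reaches from its median); the margin tells how well the one level can stand in for the other in this class, not how accurate either is. This step by the rule: -46.1 kcal/mol less 2.7 kcal/mol comes to -48.8 kcal/mol; the value computed at ωB97M-V/def2-TZVP is -48.3 kcal/mol; the two values lie 0.5 kcal/mol apart, inside the margin.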